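`COC(=O)O[C:8]1=[C:5](C(F)(F)F)[C@H:9]2CC[C@@H:4]1[C:1]2=[O:2]`

A: Start with C1. It carries the carbonyl oxygen O2 and is bonded to C4 and C9, so the carbonyl carbon bridges those two ring carbons. C4 is bonded to C8, and C8 carries the oxygen of the methyl carbonate group. C9 is bonded to C5, and C5 carries the trifluoromethyl group. C5-C8 is the one carbon-carbon double bond.

B: And the other side of the ring?

A: Two methylene carbons link C4 to C9. With C8 and C5 they close a six-membered ring, and C1 spans it. C4 and C9 each bear one hydrogen and are drawn as stereocentres.

B: Write out the step, then.

A: Here it is, with the labels: `COC(=O)O[C:8]1=[C:5](C(F)(F)F)[C@H:9]2CC[C@@H:4]1[C:1]2=[O:2]>>COC(=O)O[C:8]1=[CH:4]CC[CH:9]=[C:5]1C(F)(F)F.[C-:1]#[O+:2]`. As drawn, from left to right, this step is a cheletropic loss of carbon monoxide from a cyclic ketone to a diene.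

B: Which bonds does that drawing change?

A: C9-C1 and C4-C1 break, and C1 leaves with O2 as carbon monoxide. C9-C5 rises to a double bond, C8-C4 rises to a double bond, C1-O2 rises to a triple bond, and C5-C8 drops to a single bond. The six-membered ring stays, now with the trifluoromethyl group and the carbonate oxygen on the two inner diene carbons, C5 and C8. The stereocentres at C4 and C9 are gone.

B: Then the open points are the height of the path and the place of its transition state. What conventions do the numbers carry?

A: The level is B3LYP-D3(BJ)/def2-SVP in the gas phase, the energies are given in electronic energy and a barrier is counted from the minimum at the reactant end of the path, unless something else is named. Bond orders are Wiberg bond orders in the IAO basis and charges are IAO charges.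

B: Take C9-C1 and C4-C1, the two bonds that break. What does the calculation give for them near the reactant end?

A: At 1% of the stretch of the path in which the bonds change, the electronic energy at B3LYP-D3(BJ)/def2-SVP in the gas phase is 10.0 kcal/mol above the minimum at the reactant end of the path, with C9-C1 at 1.59 Å (bond order 0.88), C4-C1 at 1.65 Å (0.83).

B: Where does the transition state lie?

A: The transition state comes at 49% of the stretch of the path in which the bonds change.

B: How far have the bonds come there?

A: Judged by how far the bond changes have come at the transition state, 57% on average (under 40% early, over 60% late), the transition state is central; the per cent of the stretch says where it lies on the way, which is another measure. Along the path the bonds change in one stage.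

B: How high is that transition state?

A: The path has a barrier that comes to 33.7 kcal/mol in electronic energy above the minimum at the reactant end of the path at B3LYP-D3(BJ)/def2-SVP in the gas phase. Beside it stands a barrier that comes to 36.7 kcal/mol in electronic energy above the minimum at the reactant end of the path at ωB97M-V/def2-TZVP//B3LYP-D3(BJ)/def2-SVP in the gas phase.

B: What do C9-C1 and C4-C1 show past the transition state?

A: At 98% of the stretch of the path in which the bonds change, the electronic energy at B3LYP-D3(BJ)/def2-SVP in the gas phase is 18.8 kcal/mol above the minimum at the reactant end of the path, with C9-C1 at 2.61 Å (bond order 0.05), C4-C1 at 2.64 Å (0.06). The point at 98% of that stretch is not the path's end: its energy stands 13.4 kcal/mol above the minimum at the product end of the path. The step as a whole has a reaction energy that comes to 5.4 kcal/mol in electronic energy between the minima at the two ends of the path at B3LYP-D3(BJ)/def2-SVP in the gas phase.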